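Let us start with what sits on the reacting atoms in `C[N-:7][N+:1]#[C:3]C1CC1.[CH2:6]=[O:4]>>C[N:7]1[N:1]=[C:3](C2CC2)[O:4][CH2:6]1`. C3 carries a cyclopropyl ring and N7 carries a methyl group. N1 stands between them with a positive formal charge, joined to C3 by a triple bond and to N7, which holds a negative formal charge. In the other molecule, C6 bears only hydrogens and is doubly bonded to O4. Partner A is `C[N-:7][N+:1]#[C:3]C1CC1`, which bears N1, C3 and N7, and partner B is `[CH2:6]=[O:4]`, which bears O4 and C6.

The step drawn here, read from left to right, is a 1,3-dipolar cycloaddition of a nitrile imine to a carbonyl group.

The bonds that must form are C3-O4 and N7-C6, so a five-membered ring closes. In the product, C3-N1 is drawn as a double bond and O4-C6 as a single bond. Now we walk to the saddle point and ask how long the new bonds are there. The optimised structure has 2.25 Å for C3-O4 and 2.06 Å for N7-C6 at the transition state. Those two contacts end as a C3-O4 distance of 1.38 Å at the product end of the path and an N7-C6 distance of 1.46 Å.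

We need our terms for the next questions: the charges are IAO charges and the bond orders are of Wiberg's kind, in the IAO basis, at B3LYP-D3(BJ)/def2-SVP. How far has each new bond come? C3-O4 has made 16% of its change in bond order at the transition state, and N7-C6 has made 33% of its change in bond order. What has become of the multiple bonds of the two partners? At this point we read C3-N1 with a bond order of 2.21 and O4-C6 with a bond order of 1.60. Where between the two ends of the path does this structure lie? The transition state is early, and the path runs in one stage.

Which partner gives electrons? Partner A has given up 0.24 e of charge at the transition state, and partner B has taken up 0.24 e of charge at the transition state. For the oxygen we have a charge of -0.41 e on O4 at the reactant end of the path and a charge of -0.50 e on O4 at the transition state.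

Now we turn to energies. Unless something else is named, barriers are counted from the complex of the two partners and given in electronic energy, in the gas phase, at ωB97M-V/def2-TZVP//B3LYP-D3(BJ)/def2-SVP. What does it cost to bend each partner into its shape at the saddle point? Bending the first takes an electronic distortion energy of partner A of 15.6 kcal/mol at B3LYP-D3(BJ)/def2-SVP in the gas phase. Bending the second takes an electronic distortion energy of partner B of 5.8 kcal/mol at B3LYP-D3(BJ)/def2-SVP in the gas phase. Against these costs stands an electronic interaction energy of -26.2 kcal/mol between the two distorted partners at the transition state at B3LYP-D3(BJ)/def2-SVP in the gas phase.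

How high is the climb, then? The calculation gives a barrier of 3.8 kcal/mol in electronic energy above the complex of the two partners at ωB97M-V/def2-TZVP//B3LYP-D3(BJ)/def2-SVP in the gas phase. And where does the step end? On the far side comes a -58.2 kcal/mol reaction energy in electronic energy between the minima at the two ends of the path at ωB97M-V/def2-TZVP//B3LYP-D3(BJ)/def2-SVP in the gas phase.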